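Start at the reactant end of the path, before any bond has started to change, with the step as drawn: `C1CC1[CH:1]=[O+:3][BH3-:7]>>C1CC1[CH2:1][O:3][BH2:7]`. The step drawn here, read from left to right, is a hydride shift from boron to carbon in the Lewis adduct of a borane and a carbonyl compound.

Note to self: go through the reactant atom by atom, `C1CC1[CH:1]=[O+:3][BH3-:7]`. The boron is B7. It carries three hydrogens, and one of them, called H7 here, is the one that travels. The other two hydrogens on B7 stay where they are. The oxygen is O3, bonded to B7 on one side and to C1 on the other. C1-O3 is drawn as a double bond. The formal charges sit on two neighbouring atoms: positive on O3, negative on B7. The rest of the molecule is all on C1, which bears one hydrogen of its own and the cyclopropyl group. So the neighbours of C1 as drawn are O3, that hydrogen and one carbon of the cyclopropyl group.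

The cyclopropyl group is a three-membered carbon ring, drawn intact on both sides of the arrow.

Now the product, `C1CC1[CH2:1][O:3][BH2:7]`. The former H7 sits on C1, so the new H7-C1 bond forms and C1 carries two hydrogens. B7-H7 breaks, which leaves B7 with its two unnamed hydrogens. C1-O3 drops to a single bond. B7-O3 is drawn as a single line on each side of the arrow. O3 stays bonded to both B7 and C1 throughout the drawing, and the formal charges are gone: the product is drawn neutral at every atom. C1 has become a methylene carbon between O3 and the cyclopropyl group, and the boron now carries a cyclopropylmethoxy group and two hydrogens.

Counting up: one bond forms, H7-C1, and one breaks, B7-H7. B7 and C1 are both bonded to O3 in the reactant, so H7 crosses from one neighbour of O3 to the other. Nothing else moves in the drawing: the hydrogen already on C1, the two hydrogens that stay on B7 and the ring all appear unchanged on the right.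

Energies are electronic, at B3LYP-D3(BJ)/def2-SVP in the gas phase, counted from the minimum at the reactant end of the path; how far a bond has come means the share made of its change in Wiberg bond order between the path's two ends. The step has a barrier of 16.0 kcal/mol and a reaction energy of -33.1 kcal/mol. At the saddle point H7-C1 measures 1.97 Å (bond order 0.10) and B7-H7 measures 1.25 Å (bond order 0.83). At the saddle point the two forming and breaking bonds have come 13% of their way on the mean; its class, 180 steps computed alike, has a median of 11%, with eight of ten from 4% to 14%: this step lies at the upper edge of that span, within a point of its end. These steps split at their median reaction energy, -37.6 kcal/mol: the more downhill half has its saddle points at a median of 12%, the other half at 9%: 3 points apart, the more downhill half the further along, but step by step the tie is weak (a correlation of -0.23 between reaction energy and progress; short of -0.50): in this class the two halves do not part clearly; this step is of the less downhill half. Beside two other classes computed alike, from the most downhill on, each with its median reaction energy and the median of how far the bonds have come at its saddle points: this step's class, 180 steps: -37.6 kcal/mol, 11%; a four-electron ring opening of a 2H-oxete, 216 steps: -27.6 kcal/mol, 48%; a [2+2] cycloreversion of a cyclobutanone to a ketene and an alkene, 35 steps: +22.7 kcal/mol, 52%. A next step of this step's class has 7 points to allow for around the class's median: eight of ten or more of its steps keep within that.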